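Start at the reactant end of the path and trust nothing yet but the drawing: `CCOC(=O)[C:9]1=[C:7](C(=O)OC)[CH2:4][N:2]=[N:8][CH2:3]1`. Count the ring: C9, C7, C4, N2, N8 and C3, six atoms. N2 and N8 share a double bond, and so do C7 and C9. C4 is a methylene carbon between C7 and N2; C3 is a methylene carbon between C9 and N8. C7 carries the methyl ester group and C9 the ethyl ester group. The whole change is drawn as `CCOC(=O)[C:9]1=[C:7](C(=O)OC)[CH2:4][N:2]=[N:8][CH2:3]1>>CCOC(=O)[C:9]([C:7](C(=O)OC)=[CH2:4])=[CH2:3].[N:2]#[N:8]`. The step drawn here, read from left to right, is a retro-Diels-Alder loss of dinitrogen from a 3,6-dihydropyridazine to a diene.

Now read the two sides against each other, atom by atom. Two bonds break, C4-N2 and C3-N8. N2 and N8 leave as dinitrogen, and the four carbons remain as a chain running C3, C9, C7, C4, with a double bond at each of its two ends. C4-C7 rises to a double bond. C9-C3 rises to a double bond. C7-C9 drops to a single bond. N2-N8 rises to a triple bond.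

That much anyone can check with a pencil. The drawing leaves the rest open: what remains of the two carbon-nitrogen bonds on the climb, where the top lies, what it costs, and how the two bonds behave towards each other. Those answers have to come from the calculation, so its terms need stating. What follows is electronic energy at B3LYP-D3(BJ)/def2-SVP in the gas phase wherever nothing else is named, with each barrier counted from the minimum at the reactant end of the path. The charges are IAO charges and the bond orders are of Wiberg's kind, in the IAO basis.

Take C4-N2 and C3-N8 on the climb: how long are they, and how much bond order do they keep? 25% into the stretch of the path in which the bonds change, the electronic energy at B3LYP-D3(BJ)/def2-SVP in the gas phase stands at 9.7 kcal/mol above the minimum at the reactant end of the path; C4-N2 is 1.82 Å long (bond order 0.62), C3-N8 is 1.78 Å long (0.64). Is that the top, then? Where does the transition state lie? The transition state lies at 29% of the stretch of the path in which the bonds change. And how high is that top? The calculation finds a barrier in electronic energy above the minimum at the reactant end of the path at B3LYP-D3(BJ)/def2-SVP in the gas phase that comes to 10.0 kcal/mol. Right beside it stands a barrier in electronic energy above the minimum at the reactant end of the path at ωB97M-V/def2-TZVP//B3LYP-D3(BJ)/def2-SVP in the gas phase that comes to 12.2 kcal/mol.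

Two bonds break here, so a sceptic has to ask: do C4-N2 and C3-N8 change together, or one after the other? Along the path C4-N2 and C3-N8 change together. And at the transition state itself, is either of them ahead? At the transition state, C4-N2 and C3-N8 are about equally far along. The path runs in one stage.

Return to N2 and N8 on the other side of the top: what is left of their ties to C4 and C3? 48% into the stretch of the path in which the bonds change, the electronic energy at B3LYP-D3(BJ)/def2-SVP in the gas phase stands at 3.9 kcal/mol above the minimum at the reactant end of the path; C4-N2 is 2.06 Å long (bond order 0.29), C3-N8 is 2.03 Å long (0.30). Note that the point at 48% of that stretch is not the path's end: its energy stands 37.2 kcal/mol above the minimum at the product end of the path. The step as a whole carries a -33.3 kcal/mol reaction energy in electronic energy between the minima at the two ends of the path at B3LYP-D3(BJ)/def2-SVP in the gas phase. B3LYP-D3(BJ)/def2-SVP puts this step's reaction energy too high: on the same geometries ωB97M-V/def2-TZVP gives -39.0 kcal/mol.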